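`C[N:6]1C[CH:2]1[OH:1].[H]/[N:5]=[N:9]/[H]`

Which atoms carry the change? At the saddle point the reacting atoms form a ring of six: O1, H1, N5, N9, N6 and C2. The two molecules that meet are `C[N:6]1C[CH:2]1[OH:1]`, a three-membered ring that holds a methylated nitrogen and a carbon with a hydroxyl group, and `[H]/[N:5]=[N:9]/[H]`.

What must happen on the way to `C[N:6](C[CH:2]=[O:1])[NH:9][NH2:5]`? H1 leaves the oxygen, so O1-H1 breaks, and N5-H1 forms. On the other side of the small molecule N6-N9 forms, while N6-C2 breaks and the small ring opens. C2-O1 rises to a double bond, and N9-N5 drops to a single bond. Two bonds form and two break in the same step.

Before any height can be named, one has to know how it is counted. The convention is this: unless something else is named, an energy here is an electronic energy at B3LYP-D3(BJ)/def2-SVP in the gas phase, and a barrier is counted from the separated molecules. The saddle point and the minima on both sides were optimised at that level, and each of the other levels is a single point on those geometries.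

How high is the barrier, then, and how does the number stand at each level? From the calculations, on the geometries optimised at B3LYP-D3(BJ)/def2-SVP, the saddle point's and those of the minima on both sides, the barrier in electronic energy above the separated molecules in the gas phase comes to 15.2 kcal/mol at B3LYP-D3(BJ)/def2-SVP, 28.3 kcal/mol at M06-2X/def2-TZVP and 27.9 kcal/mol at ωB97M-V/def2-TZVP.

What is the distance of each of the other two levels from the geometry's own? Taking them in the same order, going from B3LYP-D3(BJ)/def2-SVP to M06-2X/def2-TZVP//B3LYP-D3(BJ)/def2-SVP, in electronic energy in the gas phase, raises the barrier, counted from the separated molecules, by 13.1 kcal/mol. For the remaining level, going from B3LYP-D3(BJ)/def2-SVP to ωB97M-V/def2-TZVP//B3LYP-D3(BJ)/def2-SVP, in electronic energy in the gas phase, raises the barrier, counted from the separated molecules, by 12.8 kcal/mol.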